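`CC/[CH:4]=[N+:2](/C)[O-:5].c1cncc([C:7]#[CH:9])c1`

Five reacting atoms, C4, N2, O5, C7 and C9, form the ring at the saddle point of `CC/[CH:4]=[N+:2](/C)[O-:5].c1cncc([C:7]#[CH:9])c1>>CC[C@@H:4]1[N:2](C)[O:5][C:7](c2cccnc2)=[CH:9]1`. The step drawn here, read from left to right, is a 1,3-dipolar cycloaddition of a nitrone to an alkyne. In the first reactant, C4 carries an ethyl group and one hydrogen and is double-bonded to N2. N2 carries a methyl group and O5, with a formal positive charge on N2 and a formal negative charge on O5. The other reactant is a terminal alkyne: C9 bears one hydrogen, and C7 bears a pyridine ring. Two bonds form, C4-C9 and O5-C7. C4-N2 drops to a single bond, and C9-C7 drops to a double bond. The product holds a five-membered ring of C4, N2, O5, C7 and C9, and no formal charges remain.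

The saddle point and the minima on both sides were optimised at B3LYP-D3(BJ)/def2-SVP, and every other level here is a single point on those geometries. How high is the barrier at the level of the optimisation, and what do the other levels give for the same structures? The level is B3LYP-D3(BJ)/def2-SVP in the gas phase, the energies are given in electronic energy and a barrier is counted from the separated molecules, unless something else is named. For the optimised saddle point, the calculation arrives at a barrier that comes to 7.6 kcal/mol above the separated molecules, in electronic energy at B3LYP-D3(BJ)/def2-SVP in the gas phase. A level that keeps the basis set of the optimisation gives a barrier that comes to 14.9 kcal/mol above the separated molecules, in electronic energy at B3LYP/def2-SVP//B3LYP-D3(BJ)/def2-SVP in the gas phase. With another functional and another basis set, the calculation yields a barrier that comes to 12.3 kcal/mol above the separated molecules, in electronic energy at M06-2X/6-311+G(d,p)//B3LYP-D3(BJ)/def2-SVP in the gas phase. The two remaining levels share a basis set, and the first of them gives a barrier that comes to 10.4 kcal/mol above the separated molecules, in electronic energy at PBE0-D3(BJ)/def2-TZVP//B3LYP-D3(BJ)/def2-SVP in the gas phase. The second yields a barrier that comes to 15.0 kcal/mol above the separated molecules, in electronic energy at ωB97X-D/def2-TZVP//B3LYP-D3(BJ)/def2-SVP in the gas phase.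

What does the whole step release? The level of the optimisation returns a reaction energy that comes to -50.4 kcal/mol between the separate, relaxed molecules of the two sides, in electronic energy at B3LYP-D3(BJ)/def2-SVP in the gas phase. The level that keeps its basis set returns a reaction energy that comes to -43.6 kcal/mol between the separate, relaxed molecules of the two sides, in electronic energy at B3LYP/def2-SVP//B3LYP-D3(BJ)/def2-SVP in the gas phase. Next stands a reaction energy that comes to -49.3 kcal/mol between the separate, relaxed molecules of the two sides, in electronic energy at M06-2X/6-311+G(d,p)//B3LYP-D3(BJ)/def2-SVP in the gas phase. Then comes a reaction energy that comes to -51.9 kcal/mol between the separate, relaxed molecules of the two sides, in electronic energy at PBE0-D3(BJ)/def2-TZVP//B3LYP-D3(BJ)/def2-SVP in the gas phase. The last entry is a reaction energy that comes to -48.6 kcal/mol between the separate, relaxed molecules of the two sides, in electronic energy at ωB97X-D/def2-TZVP//B3LYP-D3(BJ)/def2-SVP in the gas phase.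

How far does each barrier lie from that of the optimisation, taking the levels in the same order? For the level that keeps the basis set, with B3LYP-D3(BJ)/def2-SVP as the reference, B3LYP/def2-SVP//B3LYP-D3(BJ)/def2-SVP gives a barrier, counted from the separated molecules, that is 7.3 kcal/mol higher, in electronic energy in the gas phase. For the next level, with B3LYP-D3(BJ)/def2-SVP as the reference, M06-2X/6-311+G(d,p)//B3LYP-D3(BJ)/def2-SVP gives a barrier, counted from the separated molecules, that is 4.7 kcal/mol higher, in electronic energy in the gas phase. Within the pair that shares a basis set, with B3LYP-D3(BJ)/def2-SVP as the reference, PBE0-D3(BJ)/def2-TZVP//B3LYP-D3(BJ)/def2-SVP gives a barrier, counted from the separated molecules, that is 2.8 kcal/mol higher, in electronic energy in the gas phase. For the second of that pair, with B3LYP-D3(BJ)/def2-SVP as the reference, ωB97X-D/def2-TZVP//B3LYP-D3(BJ)/def2-SVP gives a barrier, counted from the separated molecules, that is 7.4 kcal/mol higher, in electronic energy in the gas phase.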